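Let us begin with what stands on the board, `Clc1ccc([C:4]#[N+:7][S-:1])cc1` and `Br[C:8]#[CH:3]`. On the sulfur-bearing molecule, C4 carries the chlorophenyl ring and is joined to N7, and N7 is joined to S1. S1 is the bare terminus: it has a formal negative charge and no substituent, while N7 has a formal positive charge. On the alkyne, the two carbons of the triple bond are not alike: C8 bears the bromine and C3 bears the hydrogen.

The fork is a question of pairing. Each terminus of the sulfur-bearing molecule must bond to one alkyne carbon, and there are two ways to do it. One way we call the substituted carbon at sulfur path: `Clc1ccc([C:4]#[N+:7][S-:1])cc1.Br[C:8]#[CH:3]>>Clc1ccc(-[c:4]2[n:7][s:1][c:8](Br)[cH:3]2)cc1`. Here C4-C3 forms and S1-C8 forms, and the bromine ends up on the ring carbon next to sulfur in `Clc1ccc(-c2cc(Br)sn2)cc1`. The other way we call the substituted carbon at carbon path: `Clc1ccc([C:4]#[N+:7][S-:1])cc1.Br[C:8]#[CH:3]>>Clc1ccc(-[c:4]2[n:7][s:1][cH:3][c:8]2Br)cc1`. Here C4-C8 forms and S1-C3 forms, and the bromine ends up on the ring carbon next to the one carrying the chlorophenyl ring in `Clc1ccc(-c2nscc2Br)cc1`. Both products, as drawn, hold a five-membered ring with sulfur and nitrogen adjacent. Neither triple bond of the starting drawings is left in the products.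

What would one say from these structures alone? The forecaster reasoned that S1 would be the nucleophilic end and that C4 would be the electrophilic end. It reasoned that bromine would donate lone-pair density into the triple bond, and that this would enrich C3 and leave C8 comparatively poor in electrons. The forecaster judged that S1 with C8 and C4 with C3 would be the better orbital pairing. The forecaster argued that the aryl ring on C4 would project near the forming bond, and that bromine on the carbon approaching sulfur would stay clear of it. The forecaster expected that the substituted carbon at sulfur path would have the lower barrier.

The level is ωB97M-V/def2-TZVP//B3LYP-D3(BJ)/def2-SVP in the gas phase and the energies are given in electronic energy, unless something else is named; a barrier is counted from the separated molecules. The blind forecast that the substituted carbon at sulfur path would have the lower barrier does not hold: the barrier in electronic energy above the separated molecules at ωB97M-V/def2-TZVP//B3LYP-D3(BJ)/def2-SVP in the gas phase on the substituted carbon at sulfur path, 11.9 kcal/mol, and that on the substituted carbon at carbon path, 11.0 kcal/mol, are about the same.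

Now we walk each path to its saddle point and look at the two forming bonds. Each pair has one carbon-carbon contact and one sulfur-carbon contact. On the one side, the optimised structure has 2.33 Å for C4-C3 and 2.77 Å for S1-C8 at the transition state of the substituted carbon at sulfur path. On the other side, we find 2.39 Å for C4-C8 and 2.67 Å for S1-C3 at the transition state of the substituted carbon at carbon path.

Let us put the two barriers side by side once more and take the difference. The barrier in electronic energy above the separated molecules at ωB97M-V/def2-TZVP//B3LYP-D3(BJ)/def2-SVP in the gas phase of the substituted carbon at carbon path and that of the substituted carbon at sulfur path lie 0.9 kcal/mol apart, which counts as about the same. The substituted carbon at carbon path and the substituted carbon at sulfur path lie too close to name a winner.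

Next we ask how the two saddle points are built. By bond order is meant the Wiberg bond order in the IAO basis, by charge the IAO charge, at B3LYP-D3(BJ)/def2-SVP. How far has each forming bond come, measured against its partner? C4-C3 and S1-C8 are about equally far along at the transition state of the substituted carbon at sulfur path, and S1-C3 and C4-C8 are about equally far along at the transition state of the substituted carbon at carbon path. And where does the saddle point sit along the path? The transition state is early in both paths.

Now the charges, starting with the two termini of the sulfur-bearing molecule. The two paths are about the same in the charge on C4 and the charge on S1, all at the transition state. The alkyne carbons come next, and each path gets its own line on the board. On one line we write C3 with a charge of -0.26 e at the transition state of the substituted carbon at sulfur path and C8 with a charge of -0.17 e. On the other we write C8 with a charge of -0.22 e at the transition state of the substituted carbon at carbon path and C3 with a charge of -0.20 e.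

Two checks remain before we put the marker down. Looking across to the products, the reaction energy in electronic energy between the separate, relaxed molecules of the two sides at ωB97M-V/def2-TZVP//B3LYP-D3(BJ)/def2-SVP in the gas phase on the substituted carbon at sulfur path, -91.1 kcal/mol, and that on the substituted carbon at carbon path, -90.8 kcal/mol, are about the same. The second check takes the barriers at the level used for the geometries. Here, the barrier in electronic energy above the separated molecules at B3LYP-D3(BJ)/def2-SVP in the gas phase on the substituted carbon at sulfur path, 8.1 kcal/mol, and that on the substituted carbon at carbon path, 7.6 kcal/mol, are about the same.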